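On seeing `C[CH:6]1[N:3]=[N:4][C:8](N)=[C:5]1N` next to `C/[CH:6]=[C:5](\N)[C:8](N)=[N+:4]=[N-:3]`, the forecaster thought of an electrocyclic ring closure run backwards. The ring as drawn has five members. C6 is its only saturated carbon and carries a hydrogen and a methyl group. On one side of C6 stands N3, doubly bonded to N4; on the other side stands C5, doubly bonded to C8. C5 and C8 each carry an amino group. In the product the ring is open, the chain ends in a diazo group on C8, and the labelled equation is `C[CH:6]1[N:3]=[N:4][C:8](N)=[C:5]1N>>C/[CH:6]=[C:5](\N)[C:8](N)=[N+:4]=[N-:3]`.

The forecaster reasoned that six electrons would move round in a cycle while the sigma bond at C6 gives way. It reasoned that closing such an open diazo chain should be the easy direction, so that opening the ring should cost energy. From that cost the forecaster inferred that the transition state should lie closer to the open chain than to the ring, and that the breaking bond should already be considerably stretched there. The forecaster argued that the two amino groups would soften the price: the one on C8 was expected to feed electrons into the diazo group (probably a mistaken argument, since a diazo carbon is already electron-rich and is stabilised by acceptors rather than donors), and the one on C5 was expected to conjugate with the new double bond. The methyl group on C6 was thought to ease the cleavage a little. The forecaster assumed that the ring itself would give back only a small amount of energy on opening. Weighing the cost of opening against the help it expected from the amino groups, the forecaster guessed a barrier, a length for the breaking bond and a position along the path.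

Now to the calculated geometry, starting with the bond that breaks. The optimised ring has C6-N3 at 1.49 Å at the reactant end of the path, and the saddle point has C6-N3 at 2.35 Å at the transition state. The forecast of 2.15 Å for C6-N3 was 0.20 Å too short.

For what the electrons are doing at that point a convention is needed: bond orders are Wiberg bond orders in the IAO basis and charges are IAO charges, at B3LYP-D3(BJ)/def2-SVP. What is left between the two separating atoms is a bond order of 0.35 for C6-N3 at the transition state. The nitrogen pair shows a bond order of 2.08 for N4-N3. On the carbon side the calculation finds a bond order of 1.40 for C6-C5 and a bond order of 1.20 for C8-C5. As for the course of these changes, along the path the bonds change in one stage. The two atoms that part can also be followed by their charges. N3 goes from a charge of -0.19 e on N3 at the reactant end of the path to a charge of -0.13 e on N3 at the transition state. C6 goes from a charge of -0.04 e on C6 at the reactant end of the path to a charge of -0.23 e on C6 at the transition state.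

How far along is the saddle point? By the bond-order count, C6-N3 has covered 68% of the way to its product bond order. On the place of the saddle point along the path, the blind forecast that the transition state would be late holds: this is a late transition state.

That leaves the energies, and here too a convention comes in: energies are given in electronic energy at ωB97M-V/def2-TZVP//B3LYP-D3(BJ)/def2-SVP in the gas phase, unless something else is named, and a barrier is counted from the minimum at the reactant end of the path. Going from the ring to the open diazo chain comes with a reaction energy in electronic energy between the minima at the two ends of the path at ωB97M-V/def2-TZVP//B3LYP-D3(BJ)/def2-SVP in the gas phase that comes to 21.9 kcal/mol. The height of the saddle point was evaluated with three functionals on one set of geometries. The functional used for the geometries yields a barrier of 31.1 kcal/mol in electronic energy above the minimum at the reactant end of the path at B3LYP-D3(BJ)/def2-SVP in the gas phase. A second functional returns a barrier of 39.1 kcal/mol in electronic energy above the minimum at the reactant end of the path at M06-2X/def2-TZVP//B3LYP-D3(BJ)/def2-SVP in the gas phase. The third puts the ring opening at a barrier of 39.8 kcal/mol in electronic energy above the minimum at the reactant end of the path at ωB97M-V/def2-TZVP//B3LYP-D3(BJ)/def2-SVP in the gas phase. Against this value, the blind forecast of 30.0 kcal/mol for the barrier in electronic energy above the minimum at the reactant end of the path at ωB97M-V/def2-TZVP//B3LYP-D3(BJ)/def2-SVP in the gas phase was 9.8 kcal/mol too low.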